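Let's start with the bonds. The ones to make in `F[C:5]F.C[Si](C)(C)[CH:2]=[C:8](C)C>>C[Si](C)(C)[C@@H:2]1[C:5](F)(F)[C:8]1(C)C` are C5-C8 and C5-C2. C8-C2 drops to a single bond. The drawn product holds a three-membered ring, C5 carries two fluorines and C8 carries two methyl groups.

Now make one change. Put a chloro group where the trimethylsilyl group stands, and you react `C[C:8](C)=[CH:2]Cl` in place of `C[C:8](C)=[CH:2][Si](C)(C)C`. Both reactions keep `F[C:5]F` as the other reactant. Where does the changed group sit? On C2, an atom that gains a bond in this reaction, the new C5-C2.

So what do you want to know? How high is each barrier? Which new bond has come further at each transition state? Where does the charge sit, and where does each reaction end?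

Take the barrier. Unless something else is named, an energy here is an electronic energy at ωB97M-V/def2-TZVP on geometries from B3LYP-D3(BJ)/def2-SVP in the gas phase and a barrier is counted from the separated molecules. In the calculation, from the trimethylsilyl member to the chloro member the barrier in electronic energy above the separated molecules at ωB97M-V/def2-TZVP//B3LYP-D3(BJ)/def2-SVP in the gas phase goes up by 5.2 kcal/mol, from 4.9 kcal/mol to 10.1 kcal/mol.

Now look at each transition state. By bond order is meant the Wiberg bond order in the IAO basis, by charge the IAO charge, at B3LYP-D3(BJ)/def2-SVP. Take up C5-C2, the new bond at the atom that carries the group, and set C5-C8 beside it. Which of them has come further? C5-C2 is further along than C5-C8 at the transition state of the trimethylsilyl member, and C5-C2 is further along than C5-C8 at the transition state of the chloro member. And what share of its change has each bond made when you compare the two reactions? The two members are about the same in the share of its change in bond order that C5-C8 has made and the share of its change in bond order that C5-C2 has made, all at the transition state.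

Next, the charges, and you begin at C2, where the group sits. The charge on C2 at the transition state of the chloro member, -0.12 e, is more positive than that at the transition state of the trimethylsilyl member, -0.39 e. At C8, the other end of the old double bond, the charge on C8 at the transition state of the chloro member, 0.07 e, is more negative than that at the transition state of the trimethylsilyl member, 0.10 e. The atom with the fluorines, C5, carries 0.28 e on C5 at the transition state of the trimethylsilyl member and 0.30 e on C5 at the transition state of the chloro member.

Where does each step end? The reaction energy in electronic energy between the separate, relaxed molecules of the two sides at ωB97M-V/def2-TZVP//B3LYP-D3(BJ)/def2-SVP in the gas phase for the chloro member, -45.8 kcal/mol, is higher than that for the trimethylsilyl member, -52.2 kcal/mol.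

Last, the barrier once more: the barrier in electronic energy above the separated molecules at B3LYP-D3(BJ)/def2-SVP in the gas phase for the trimethylsilyl member, -3.4 kcal/mol, is lower than that for the chloro member, 2.1 kcal/mol.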